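Which of the two possible orientations has the lower barrier when `c1ccc([N-:1][N+:5]#[CH:6])cc1` and `CO[C:7](C)=[CH2:8]` combine to a five-membered ring, and by how much?

Start with the groups on the reacting atoms. In the first molecule N1 bears the phenyl group and a formal negative charge. Its neighbour N5 bears a formal positive charge and is joined by a triple bond to C6, a carbon with a single hydrogen and no other substituent. In the second molecule C7 bears a methoxy group and a methyl group. Its double-bond partner C8 is a bare methylene end. The two ends of the first molecule are therefore N1 and C6, and the two ends of the second are C7 and C8.

Two bonds form in either case, and there are two ways to pair these ends. One way is `c1ccc([N-:1][N+:5]#[CH:6])cc1.CO[C:7](C)=[CH2:8]>>CO[C@@:7]1(C)[CH:6]=[N:5][N:1](c2ccccc2)[CH2:8]1`, where C6-C7 and N1-C8 form. This joins the substituted carbon C7 to the carbon C6, and it is called the substituted carbon at carbon path. The other way is `c1ccc([N-:1][N+:5]#[CH:6])cc1.CO[C:7](C)=[CH2:8]>>CO[C@:7]1(C)[N:1](c2ccccc2)[N:5]=[CH:6][CH2:8]1`, where C6-C8 and N1-C7 form. This joins C7 to the nitrogen N1, and it is called the substituted carbon at nitrogen path. In that product C7 carries both oxygen and nitrogen. On either path C7-C8 drops to a single bond. C6-N5 is drawn triple in the starting molecule and double in both products.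

From these structures the forecaster reasoned that the oxygen lone pair of the methoxy group would push density through the double bond onto C8. It reasoned that the filled orbital of the second molecule would be polarized toward that methylene end. It thought that the empty orbital of the first molecule would have its largest lobe on C6. The forecaster judged that C6 would also be the site any nucleophile should attack. The forecaster argued that the best orbital match would put C6 onto C8 and leave N1 to close onto C7. The forecaster thought that the rival path would invert the natural polarity. The forecaster expected that the substituted carbon at nitrogen path would have the lower barrier, and it guessed a size for the gap to the other path.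

What follows is electronic energy at ωB97M-V/def2-TZVP on geometries from B3LYP-D3(BJ)/def2-SVP in the gas phase, with each barrier counted from the separated molecules, wherever nothing else is named. Now the order of the two barriers. The blind forecast that the substituted carbon at nitrogen path would have the lower barrier holds: the barrier in electronic energy above the separated molecules at ωB97M-V/def2-TZVP//B3LYP-D3(BJ)/def2-SVP in the gas phase on the substituted carbon at nitrogen path, 7.7 kcal/mol, is lower than that on the substituted carbon at carbon path, 13.5 kcal/mol. As for the size of the gap, the blind forecast of 4.0 kcal/mol for the gap by which the substituted carbon at nitrogen path would lie below the other, both barriers taken in electronic energy above the separated molecules at ωB97M-V/def2-TZVP//B3LYP-D3(BJ)/def2-SVP in the gas phase, came out 1.8 kcal/mol too small, which counts as a hit.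

What remains is the structure of each transition state. In each one the reacting atoms form a ring of five atoms. Bond orders are Wiberg bond orders in the IAO basis, at B3LYP-D3(BJ)/def2-SVP. One optimised saddle point shows C6-C7 at 2.21 Å and N1-C8 at 2.42 Å at the transition state of the substituted carbon at carbon path. C6-C7 has covered 30% of the way to its product bond order, and N1-C8 has covered 23% of the way to its product bond order. The other shows C6-C8 at 2.32 Å and N1-C7 at 2.65 Å at the transition state of the substituted carbon at nitrogen path. C6-C8 has covered 25% of the way to its product bond order, and N1-C7 has covered 12% of the way to its product bond order. The transition state is early in both paths.

Setting the two barriers side by side, the calculation has the barrier in electronic energy above the separated molecules at ωB97M-V/def2-TZVP//B3LYP-D3(BJ)/def2-SVP in the gas phase of the substituted carbon at carbon path lies 5.8 kcal/mol above that of the substituted carbon at nitrogen path. The substituted carbon at nitrogen path is favoured over the substituted carbon at carbon path, of the paths computed. The method used for the geometries has its own pair of barriers: the barrier in electronic energy above the separated molecules at B3LYP-D3(BJ)/def2-SVP in the gas phase on the substituted carbon at nitrogen path, 2.7 kcal/mol, is lower than that on the substituted carbon at carbon path, 9.4 kcal/mol. Turning from the saddle points to the two ring products, the reaction energy in electronic energy between the separate, relaxed molecules of the two sides at ωB97M-V/def2-TZVP//B3LYP-D3(BJ)/def2-SVP in the gas phase on the substituted carbon at carbon path, -62.7 kcal/mol, is higher than that on the substituted carbon at nitrogen path, -67.7 kcal/mol.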